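`[CH2:8]=[N+:2]=[N-:4].C[C:1]#[C:9]c1cccc(C#N)c1>>C[C:1]1=[C:9](c2cccc(C#N)c2)[CH2:8][N:2]=[N:4]1`

`[CH2:8]=[N+:2]=[N-:4].C[C:1]#[C:9]CC#N>>C[C:1]1=[C:9](CC#N)[CH2:8][N:2]=[N:4]1`

Each of the two reactions drawn here, read from left to right, is a 1,3-dipolar cycloaddition of a diazo compound to an alkyne.

Both reactions start from the same diazo compound, diazomethane, a chain of three atoms that runs from the methylene carbon C8 through the central nitrogen N2 to the terminal nitrogen N4. The alkyne partner also keeps one part unchanged: a carbon-carbon triple bond between C1 and C9, with a methyl group on C1. In each reaction two bonds form. C8-C9 joins the methylene carbon of the diazo compound to one alkyne carbon, and N4-C1 joins the terminal nitrogen to the other. As drawn, no bond breaks outright. C8-N2 drops to a single bond, and C9-C1 goes from a triple bond to a double bond. The one group that is changed stands on C9, an atom that gains a bond. In the 3-cyanophenyl member, C9 carries a benzene ring, bonded directly through one ring carbon, with a cyano group at the meta position of that ring. In the cyanomethyl member, C9 carries a methylene carbon that bears a cyano group. Each product is a ring of five atoms, C1, C9, C8, N2 and N4, with a carbon-carbon double bond between C1 and C9, a nitrogen-nitrogen double bond between N2 and N4, and a ring methylene at C8.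

The two barriers have the same kind of zero: the separated molecules; which barrier is the lower is said only for gaps over 1.0 kcal/mol; no structure is optimised anew for either level: the geometries are those of B3LYP-D3(BJ)/def2-SVP; the barriers are given in electronic energy, in the gas phase.

At B3LYP-D3(BJ)/def2-SVP the barrier is 15.6 kcal/mol for the 3-cyanophenyl member and 13.4 kcal/mol for the cyanomethyl member; the gap is 2.2 kcal/mol, and the lower barrier is the cyanomethyl member's.

The 3-cyanophenyl member's barrier stands at 18.5 kcal/mol and the cyanomethyl member's at 16.8 kcal/mol at ωB97M-V/def2-TZVP, a gap of 1.7 kcal/mol with the cyanomethyl member as the lower.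

The 3-cyanophenyl member's barrier moves by +2.9 kcal/mol from B3LYP-D3(BJ)/def2-SVP to ωB97M-V/def2-TZVP, the cyanomethyl member's by +3.4 kcal/mol; the cyanomethyl member's barrier less the 3-cyanophenyl member's makes a gap of -2.2 kcal/mol before the change and of -1.7 kcal/mol after, a move of 0.5 kcal/mol.

For the 560 pairs counted in this class, which 484 reactions make up, the sizes of the moves have these medians: 3.5 kcal/mol for a barrier, 0.4 kcal/mol for a gap; for eight of ten gaps the move is 1.0 kcal/mol or less; taken over the 403 pairs whose gap is called at B3LYP-D3(BJ)/def2-SVP: the same order at ωB97M-V/def2-TZVP in 370, the other order in 6, too close to call in 27; this pair is among those counted.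

Should a further pair of this class come up, the estimate of the gap at ωB97M-V/def2-TZVP is the gap at B3LYP-D3(BJ)/def2-SVP, to within 1.0 kcal/mol in eight cases of ten; against a gap's 0.4 kcal/mol, a barrier's own median move is 3.5 kcal/mol: twice as much or more; these numbers leave aside how near either level comes to the truth.

The gap of this pair moves by 0.5 kcal/mol, which lies within the 1.0 kcal/mol that covers eight cases of ten; the pair's order holds: the cyanomethyl member has the lower barrier at B3LYP-D3(BJ)/def2-SVP and at ωB97M-V/def2-TZVP.

How often such an estimate holds was counted on some computed cases of the class; for further cases it may hold less often.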